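`C=CC[N+:6](=[CH2:2])[O-:3].N#C/[CH:4]=[CH:7]/C#N`

Two bonds have to be made in this step, C2-C4 and O3-C7, and you can read both off the reaction as drawn: `C=CC[N+:6](=[CH2:2])[O-:3].N#C/[CH:4]=[CH:7]/C#N>>C=CC[N:6]1[CH2:2][C@H:4](C#N)[C@@H:7](C#N)[O:3]1`. Take the left side apart with me. In `C=CC[N+:6](=[CH2:2])[O-:3]` you have N6 with a formal positive charge, joined by a double bond to the methylene carbon C2, by a single bond to O3, which bears the formal negative charge, and by a single bond to an allyl group. In `N#C/[CH:4]=[CH:7]/C#N` you have a double bond between C4 and C7, and each of these two carbons carries one cyano group and one hydrogen. Now the right side. In `C=CC[N:6]1[CH2:2][C@H:4](C#N)[C@@H:7](C#N)[O:3]1` both formal charges are gone. The product carries a ring of five atoms. Walk round it and you pass N6, C2, C4, C7 and O3, and then you are at N6 again. C2 is now bonded to N6 and C4, and O3 to N6 and C7. So C2-N6 drops to a single bond, and C4-C7 drops to a single bond as well. The allyl group stays on N6, and each cyano group stays on its carbon.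

The step drawn here, read from left to right, is a 1,3-dipolar cycloaddition of a nitrone to an alkene.

From here on you need numbers, and they come with a convention. Unless the sentence names something else, read every energy as electronic energy at B3LYP-D3(BJ)/def2-SVP in the gas phase and every barrier as measured from the complex of the two partners. Also, the bond orders are of Wiberg's kind, in the IAO basis and the charges are IAO charges.

With that in hand, put your eye on the two atom pairs that have to join, C2 with C4 and O3 with C7: once 1% of the stretch of the path in which the bonds change lies behind, the electronic energy at B3LYP-D3(BJ)/def2-SVP in the gas phase has come to 2.4 kcal/mol above the complex of the two partners; C2-C4 measures 2.73 Å (bond order 0.08), O3-C7 measures 2.42 Å (0.10).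

Where does the transition state lie? The transition state lies at 51% of the stretch of the path in which the bonds change. What do C2-C4 and O3-C7 look like at that spot? Once 51% of the stretch of the path in which the bonds change lies behind, the electronic energy at B3LYP-D3(BJ)/def2-SVP in the gas phase has come to 10.9 kcal/mol above the complex of the two partners; C2-C4 measures 2.13 Å (bond order 0.43), O3-C7 measures 2.01 Å (0.40).

And how high is the transition state? The calculation gives a barrier that comes to 10.9 kcal/mol in electronic energy above the complex of the two partners at B3LYP-D3(BJ)/def2-SVP in the gas phase. Beside it stands a barrier that comes to 12.7 kcal/mol in electronic energy above the complex of the two partners at ωB97M-V/def2-TZVP//B3LYP-D3(BJ)/def2-SVP in the gas phase.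

How far have the bond changes come there? Judged by how far the bond changes have come at the transition state, 41% on average (under 40% early, over 60% late), the transition state is central; the per cent of the stretch says where it lies on the way, which is another measure. The path runs in one stage.

Now look at C2-C4 and O3-C7 toward the close of the stretch: once 99% of the stretch of the path in which the bonds change lies behind, the electronic energy at B3LYP-D3(BJ)/def2-SVP in the gas phase has come to 11.4 kcal/mol below the complex of the two partners; C2-C4 measures 1.62 Å (bond order 0.90), O3-C7 measures 1.54 Å (0.87).

Note that the path goes on beyond the point at 99% of that stretch: the energy there is still 4.6 kcal/mol above the minimum at the product end of the path. The step as a whole comes with a reaction energy that comes to -16.0 kcal/mol in electronic energy between the minima at the two ends of the path at B3LYP-D3(BJ)/def2-SVP in the gas phase.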